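Bonds to make and break, by atom label, starting from the drawing: `CC(C)(C)[N:3]=[N+:2]=[N-:7].FC(F)(F)[C:6]#[CH:4]>>CC(C)(C)[n:3]1[n:2][n:7][cH:4][c:6]1C(F)(F)F`. As drawn, from left to right, this step is a 1,3-dipolar cycloaddition of an azide to an alkyne. On the left stand two molecules. One is an organic azide, a straight chain of three nitrogens: N3, N2, N7. N2 in the middle carries the formal plus charge, N7 at the end carries the formal minus, and N3 at the other end is bonded to a carbon that bears three methyl groups. The other partner is an alkyne with a terminal hydrogen: C4 bears that hydrogen, and C6 bears a trifluoromethyl group. On the right stands one molecule, a triazole with no formal charges. Its ring has five atoms, three nitrogens and two carbons. N3-C6 is a new bond, joining the nitrogen that holds the methyl-laden carbon to the carbon that holds the trifluoromethyl group. N7-C4 is the other new bond, joining the end nitrogen, which has no substituent, to the carbon with the hydrogen. The triple bond of the alkyne is gone, and its two carbons stay bonded to each other in the ring. The comparison is of electronic energies in the gas phase; both levels are run on one set of geometries, from B3LYP-D3(BJ)/def2-SVP; reaction energies are differences between the separate, relaxed molecules of the two sides. At B3LYP/def2-SVP this step's reaction energy is -69.3 kcal/mol; at B3LYP-D3(BJ)/def2-SVP it is -76.4 kcal/mol: the reaction energy shifts by -7.1 kcal/mol. Within the class, over 427 counted steps, the median shift is -6.7 kcal/mol and eight of ten fall between -8.2 kcal/mol and -5.3 kcal/mol; this step is among those counted and lies inside that span. For a further step in this class, the estimate of the reaction energy at B3LYP-D3(BJ)/def2-SVP is the value at B3LYP/def2-SVP less 6.7 kcal/mol; 1.5 kcal/mol is the margin, as far as that span reaches from the median; the margin tells how well the one level can stand in for the other in this class, not how accurate either is. Applied to this step, the rule turns -69.3 kcal/mol into -76.0 kcal/mol (less 6.7 kcal/mol); the calculation at B3LYP-D3(BJ)/def2-SVP has -76.4 kcal/mol; the two values lie 0.4 kcal/mol apart, inside the margin.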